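The groups on the reacting atoms can be read off the drawings. The 3-fluorophenyl member starts from the nitrile oxide `[O-][N+]#Cc1cccc(F)c1`, the isopropyl member from the nitrile oxide `CC(C)C#[N+][O-]`, and each meets the same alkyne, `CC#CSC`. With its labels, the 3-fluorophenyl case is drawn as `Fc1cccc([C:4]#[N+:1][O-:9])c1.CS[C:3]#[C:6]C>>CS[c:3]1[c:4](-c2cccc(F)c2)[n:1][o:9][c:6]1C`, and the isopropyl case carries the same labels on its reacting atoms. In each nitrile oxide, C4 is triply bonded to N1 as drawn, N1 bears the positive formal charge and O9 the negative one. The alkyne joins C3 to C6 by a triple bond, with a methylthio group on C3 and a methyl group on C6. C4-C3 forms and O9-C6 forms, and the product is a ring of five atoms.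

The one change is the group on C4, an atom that gains a bond in this step. That group is either an aryl ring, whose fluorine stands meta to the ring carbon bonded to C4, or an isopropyl group.

The forecaster reasoned that the alkyne would act as the nucleophilic partner, and that the barrier would depend mainly on how readily the dipole would accept electron density at C4. The forecaster expected the 3-fluorophenyl group to lower the accepting orbital of the dipole and to spread developing charge over the ring. An isopropyl group was thought to raise that orbital and to press against the methylthio group on C3 as the new bond formed. The aryl ring should turn out of the way during that approach. Alkyl nitrile oxides should need slightly less distortion, and the forecaster judged that this would partly offset the electronic advantage of the aryl case. The forecaster concluded that the 3-fluorophenyl member would have the lower barrier, and it guessed at the size of the gap.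

What follows is electronic energy at ωB97M-V/def2-TZVP on geometries from B3LYP-D3(BJ)/def2-SVP in the gas phase, with each barrier counted from the separated molecules, wherever nothing else is named. Turning to the order of the two barriers, the blind forecast that the 3-fluorophenyl member would have the lower barrier does not hold: the barrier in electronic energy above the separated molecules at ωB97M-V/def2-TZVP//B3LYP-D3(BJ)/def2-SVP in the gas phase for the isopropyl member, 13.2 kcal/mol, is lower than that for the 3-fluorophenyl member, 14.3 kcal/mol. The blind forecast of 1.5 kcal/mol for the gap by which the 3-fluorophenyl member would lie below the other, both barriers taken in electronic energy above the separated molecules at ωB97M-V/def2-TZVP//B3LYP-D3(BJ)/def2-SVP in the gas phase, came out 2.6 kcal/mol too large. In the calculation, the barrier in electronic energy above the separated molecules at ωB97M-V/def2-TZVP//B3LYP-D3(BJ)/def2-SVP in the gas phase of the 3-fluorophenyl member lies 1.1 kcal/mol above that of the isopropyl member.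

The transition states come next, and the bond orders are of Wiberg's kind, in the IAO basis, at B3LYP-D3(BJ)/def2-SVP. The bond to ask about is C4-C3, formed at the carbon that bears the varied group, and then O9-C6, at the other end of the dipole. C4-C3 and O9-C6 are about equally far along at the transition state of the isopropyl member, and C4-C3 and O9-C6 are about equally far along at the transition state of the 3-fluorophenyl member. Across the pair, the two members are about the same in the mean share of their change in bond order that the two forming bonds have made, the share of its change in bond order that C4-C3 has made, the share of its change in bond order that O9-C6 has made and the synchronicity, all at the transition state. On the position along the path, the transition state is early in both members.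

Where the step ends, the reaction energy in electronic energy between the separate, relaxed molecules of the two sides at ωB97M-V/def2-TZVP//B3LYP-D3(BJ)/def2-SVP in the gas phase for the isopropyl member, -84.9 kcal/mol, and that for the 3-fluorophenyl member, -85.2 kcal/mol, are about the same. Finally, the barrier in electronic energy above the separated molecules at B3LYP-D3(BJ)/def2-SVP in the gas phase for the 3-fluorophenyl member, 10.5 kcal/mol, is higher than that for the isopropyl member, 8.9 kcal/mol.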